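The forecaster's first thought, seeing the two structures side by side, was that the carbanion carbon of the ylide would add to the amide carbonyl carbon without much trouble. It reasoned that the carbanion next to the positive nitrogen should be a strong nucleophile. The forecaster judged that the amide carbon should still be electrophilic enough to take it. The costly part, the forecaster thought, would be the methyl group, since it would have to pass between two carbons while only partly bonded to each. The forecaster argued that the iminium carbon should help as an electron-deficient landing place, and that the loss of the charge separation should help as well. Even so, it reasoned that a bridging methyl moving while a new carbon-carbon bond closes should cost a good deal of energy above the starting complex. For the geometry, the forecaster pictured the methyl roughly midway in its migration, so the breaking bond should be stretched beyond a normal single bond and the forming one should be somewhat longer still. The forecaster concluded that making and breaking would be about equally advanced, so the transition state should be central.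

Now let us put names on the board before we go on: partner A is `[CH2:8]=[NH+:1][CH-:3]O`, which bears N1, C3 and C8, and partner B is `[CH3:5][C:2](N)=O`, which bears C2 and C5. From the drawing we read what has to happen. C3-C2 forms, C8-C5 forms, and C5-C2 breaks. The product `[CH3:5][CH2:8][NH:1][CH:3](O)[C:2](N)=O` carries the old methyl carbon as the end of an ethyl group on N1.

We start with the geometry of the saddle point. For the methyl's old bond the optimised structure has C5-C2 measuring 1.97 Å at the transition state, starting from C5-C2 measuring 1.51 Å at the reactant end of the path. The blind forecast of 2.05 Å for C5-C2 at the transition state came out 0.08 Å too long, which counts as a hit. On the other side of the methyl we find C8-C5 measuring 2.33 Å. On that distance, the forecast of 2.20 Å for C8-C5 came out 0.13 Å too short, which counts as a hit. The bond between the two partners' carbons, for completeness, appears as C3-C2 measuring 1.64 Å.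

How far has each bond come? One convention before we answer: bond orders are Wiberg bond orders in the IAO basis and charges are IAO charges, at B3LYP-D3(BJ)/def2-SVP. With that settled, C3-C2 stands at 90% of its change in bond order at the transition state, while C5-C2 stands at 45% of its change in bond order. For the methyl's new bond, C8-C5 stands at 26% of its change in bond order. Over the whole set, on average the three forming and breaking bonds stand at 54% of their change in bond order. As to where the saddle point lies, the blind forecast that the transition state would be central holds: this is a central transition state.

What moves in the imaginary mode? The saddle point has a single imaginary frequency of 602i cm-1, and of the stretching of the three forming and breaking bonds in the imaginary mode, C5-C2 makes up 74%. About the form of the path, the path runs in two stages through a single transition state, with no minimum between them.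

That leaves the height of the saddle point. We need a convention for the energies as well: barriers are counted from the complex of the two partners; unless something else is named they are given in electronic energy, in the gas phase, at ωB97M-V/def2-TZVP//B3LYP-D3(BJ)/def2-SVP. The end of the path lies at a reaction energy of -54.1 kcal/mol in electronic energy between the minima at the two ends of the path at ωB97M-V/def2-TZVP//B3LYP-D3(BJ)/def2-SVP in the gas phase. The climb itself comes out as a 42.9 kcal/mol barrier in electronic energy above the complex of the two partners at ωB97M-V/def2-TZVP//B3LYP-D3(BJ)/def2-SVP in the gas phase. The blind forecast of 38.0 kcal/mol for the barrier in electronic energy above the complex of the two partners at ωB97M-V/def2-TZVP//B3LYP-D3(BJ)/def2-SVP in the gas phase came out 4.9 kcal/mol too low.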